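How high is the barrier for this step? I turn to the drawing.

`[Rh+2:5]<-1<-2<-3<-4(<-[cH-]5[cH]1[cH]4[cH]3[cH]25)(<-[n:2]1c(-c2[cH:4]cnc(n2)Nc2cccc(F)c2)cccc1)[O:6]C(=[O:1])C>>[Rh+2:5]<-1<-2<-3<-4<-5([c:4]6cnc(Nc7cccc(F)c7)nc6-c6[n:2]5cccc6)(<-[O:6]=C(C)[OH:1])<-[cH]5[cH]1[cH-]4[cH]3[cH]25`

The step is a metalation of an aromatic carbon by rhodium, with the proton passed to a bound carboxylate. I note my source first. A neural network potential named OrbMol v2 gave both geometries and energies. Now the metal. At the start Rh5 bears cyclopentadienyl and acetate. N2 of the pyridine ring also sits on Rh5, and that ring hangs on the pyrimidine carbon beside C4. The acetate reaches Rh5 through O6. Though it is not drawn, at the start C4 is in contact with Rh5. As drawn, Rh5-C4 and H4-O1 form, and C4-H4 breaks. At the end, a new ring runs through Rh5, N2 and C4, and acetic acid stays on the metal through O6. The whole holds a single positive charge in all, and no counterion was included. The start is the form with one arm of the carboxylate free, and the cost of getting there from the chelate is left out.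

The forecaster had a note on the starting form, the drawing and the kind of step, and no number. It took the metal for a cationic rhodium centre under a plain cyclopentadienyl ring, poorer in electrons and less crowded than under a permethylated ring, and thought this favoured electrophilic contact with the arene. It had the pyridine nitrogen N2 anchoring the metal and the free oxygen O1 placed to take H4 through a cyclic arrangement. It judged the start preorganised, with much of the cost of rotating the pyrimidine and opening the acetate already paid, and therefore thought the barrier would be modest. It counted C4 the most electron-rich ring carbon of the pyrimidine, helped by the anilino group, though the ring nitrogens and the cationic charge limited its nucleophilicity, and it set the remote meta-fluorine aside. For the product, it weighed the strong new bond from Rh5 to C4 and the chelate against the lost metal-acetate bond, and foresaw a step slightly downhill. At the saddle it pictured a fairly concerted event, with the metal-carbon bond nearly formed, the carbon-hydrogen bond well stretched and the proton roughly midway to O1.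

Now the calculation. OrbMol v2 imitates ωB97M-V/def2-TZVPD; a small network trained at this level on like steps corrected the electronic energies. I take the energies first. Gas-phase electronic energy is meant, measured from the starting form. The step passes over a saddle point 3.4 kcal/mol above the start. The barrier rests on one starting conformer. The guess for the barrier, 10.0 kcal/mol, turned out 6.6 kcal/mol too high. The second minimum sits 11.9 kcal/mol below the first. The guess of -3.0 kcal/mol for end minus start lay 8.9 kcal/mol too high. I also read a return barrier of 15.3 kcal/mol. Electronic energies hold no zero-point energy, and a hydrogen moves in this step.

I follow the atoms at the centre of the step. At the saddle point Rh5-C4 is 2.14 Å; it is 2.34 Å in the reactant form and 2.03 Å in the product form. The guess of 2.14 Å for Rh5-C4 at the saddle met the computed value. In the reactant form C4-H4 is 1.09 Å, at the transition state 1.26 Å. On C4-H4 at the transition state the forecaster offered 1.33 Å, which is 0.07 Å too long. At the transition state H4-O1 is 1.38 Å, in the product form 0.98 Å. The angle C4-H4-O1 is 176° in the transition structure. I check O6 too. Rh5-O6 stands at 2.06 Å in the transition structure, against 2.03 Å in the reactant form and 2.14 Å in the product form. Last, I read the angles at the metal. At the transition state the angle N2-Rh5-C4 is 78°, in the product form 79°, and at the transition state the angle O6-Rh5-C4 comes to 98°.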